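`CC(=O)[N-:3][N+:7](C)=[CH2:2].N#CC[CH:6]=[CH2:1]`

An acetyl group sits on N3, a methyl group on N7 and a cyanomethyl group on C6 in the reaction as drawn: `CC(=O)[N-:3][N+:7](C)=[CH2:2].N#CC[CH:6]=[CH2:1]>>CC(=O)[N:3]1[N:7](C)[CH2:2][CH2:1][C@H:6]1CC#N`. The step drawn here, read from left to right, is a 1,3-dipolar cycloaddition of an azomethine imine to an alkene. The azomethine imine is a chain of three atoms: N3 bears the formal negative charge, N7 bears the formal positive charge, and C2 is a methylene end joined to N7 by a double bond. The alkene has a terminal methylene carbon, C1, double-bonded to C6, which bears one hydrogen besides the cyanomethyl group. A single methylene carbon separates the cyano group from C6. Two bonds form in this step: C2-C1 joins the methylene end of the azomethine imine to the methylene end of the alkene, and N3-C6 joins the nitrogen to the substituted alkene carbon. C2-N7 drops to a single bond, and C1-C6 drops to a single bond. The new bonds close a five-membered ring of N3, N7, C2, C1 and C6, and both formal charges are gone. In that ring C6 is a stereocentre bearing the cyanomethyl group, while C2 and C1 are ring methylene carbons. Counted from the separated molecules: electronic energies, gas phase, geometries from B3LYP-D3(BJ)/def2-SVP throughout. The transition state computed for this step is the endo one; the exo one lies lower in energy. At B3LYP-D3(BJ)/def2-SVP this step's barrier is 4.8 kcal/mol, at B3LYP-D3(BJ)/def2-TZVP 9.3 kcal/mol: a move by +4.5 kcal/mol. For that change the class's median is +4.2 kcal/mol over 97 steps computed alike; eight of ten lie between +3.5 kcal/mol and +5.0 kcal/mol; this step lies inside that span. Take the barrier at B3LYP-D3(BJ)/def2-SVP of a next step computed alike and add the median of its class; the barrier at B3LYP-D3(BJ)/def2-TZVP should lie within 0.8 kcal/mol of that: it held in eight of ten or more of these steps. With nothing added this step's barriers at B3LYP-D3(BJ)/def2-SVP and at B3LYP-D3(BJ)/def2-TZVP lie 4.5 kcal/mol apart; with the median added the sum reads 9.0 kcal/mol and misses by 0.3 kcal/mol: within the allowance. The 97 steps counted include this step.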